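`C/[CH:6]=[C:5](/O)[C:9](=[O:3])[NH:1]C`

N1-C6 has to form and N1-C9 has to break in the reaction as drawn, `C/[CH:6]=[C:5](/O)[C:9](=[O:3])[NH:1]C>>C[CH:6]([C:5](O)=[C:9]=[O:3])[NH:1]C`. Its class: steps of two public data sets, computed anew, in which bonds between the same elements form, break and change their order in the same pattern.

The reactant is an open chain that holds an enol and an amide in one molecule. C6 carries a methyl group and one hydrogen and is joined by a double bond to C5. C5 carries a hydroxyl group and is joined by a single bond to C9. C9 is the amide carbon, with O3 as its carbonyl oxygen and N1 as its amide nitrogen. N1 carries one hydrogen and a methyl group. Nothing is charged in the drawing, and one molecule gives one molecule, with every atom of the reactant present in the product.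

N1 changes its carbon, from C9 to C6, with C5 between the two. N1-C6 forms and N1-C9 breaks in the same step. C5-C6 drops to a single bond. C9-C5 rises to a double bond. C9-O3 is drawn as a double bond on both sides. The hydroxyl group on C5 and the methyl group on C6 stay where they are drawn. At the saddle point N1, C6, C5 and C9 form a ring of four atoms, and C9-O3 lies outside it. The product is a ketene that carries a secondary amine on its side chain: C6 now bears N1, and C9 bears only C5 and O3.

On geometries from B3LYP-D3(BJ)/def2-SVP throughout: electronic energies in the gas phase, with barriers from the minimum at the reactant end of the path. This step's barrier reads 67.9 kcal/mol at M06-2X/def2-TZVP and 66.1 kcal/mol at ωB97M-V/def2-TZVP, a move by -1.8 kcal/mol. That move has a median of -1.5 kcal/mol in its class (181 steps computed alike) and runs from -2.2 kcal/mol to -0.9 kcal/mol in eight of ten: this step lies inside that span. Add the class's median to a barrier at M06-2X/def2-TZVP: in eight of ten or more of these steps the sum lay within 0.7 kcal/mol of the barrier at ωB97M-V/def2-TZVP; on a next step of the class allow for as much. For this step the sum is 66.4 kcal/mol and the barrier at ωB97M-V/def2-TZVP 66.1 kcal/mol: 0.3 kcal/mol apart, within the allowance; with nothing added the two barriers lie 1.8 kcal/mol apart; this step is one of the 181 steps counted.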